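What can I read off these two molecules, and what do they become?

Start from the drawing: `N#CC[N:4]=[N+:9]=[N-:7].C[C:1](C1CC1)=[CH2:6]>>C[C@:1]1(C2CC2)[N:7]=[N:9][N:4](CC#N)[CH2:6]1`. N4, at one end of the azide chain, carries a cyanomethyl group, while N7, at the other end, carries no substituent. N9 stands between them with a formal positive charge, and N7 has a formal negative charge. In the alkene, C1 carries a methyl group and a cyclopropyl group, and C6 is a methylene end.

As drawn, from left to right, this step is a 1,3-dipolar cycloaddition of an azide to an alkene.

The product side shows the single molecule `C[C@@:1]1(C2CC2)[CH2:6][N:4](CC#N)[N:9]=[N:7]1`, and it has two new bonds. N4-C6 forms, joining the substituted end of the azide to the methylene end of the alkene. N7-C1 forms, joining the unsubstituted end of the azide to the carbon with the methyl and cyclopropyl groups. These close a five-membered ring of C1, N7, N9, N4 and C6. N4-N9 drops to a single bond, and C6-C1 drops to a single bond. No pair of atoms bonded on the left is parted on the right. The product is drawn with no formal charges. C1 has four different neighbours, namely the methyl group, the cyclopropyl group, N7 and C6, and is drawn with one defined configuration.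

The geometries come from B3LYP-D3(BJ)/def2-SVP and stay the same at both levels; a reaction energy is the difference between the separate, relaxed molecules of the two sides; all energies are electronic energies in the gas phase. From B3LYP/def2-SVP to B3LYP-D3(BJ)/def2-SVP this step's reaction energy goes from -25.5 kcal/mol to -32.9 kcal/mol, a shift of -7.4 kcal/mol. For this class (636 counted steps), shifts run from -9.2 kcal/mol to -6.0 kcal/mol in eight cases of ten, with a median of -7.5 kcal/mol; this step, one of those counted, lies inside that span. On a further step of the class, its reaction energy at B3LYP/def2-SVP less 7.5 kcal/mol stands for the one at B3LYP-D3(BJ)/def2-SVP, give or take 1.7 kcal/mol, that span's farthest reach from its median; that margin is on the change of level alone. Worked on this step, -25.5 kcal/mol less 7.5 kcal/mol makes -33.0 kcal/mol, against -32.9 kcal/mol at B3LYP-D3(BJ)/def2-SVP, a gap of 0.1 kcal/mol, inside the margin.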